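`COC(=O)C[C:2]#[N+:7][S-:1].c1cc([C:5]#[CH:3])co1>>COC(=O)C[c:2]1[n:7][s:1][cH:3][c:5]1-c1ccoc1`

`CCC[C:2]#[N+:7][S-:1].c1cc([C:5]#[CH:3])co1>>CCC[c:2]1[n:7][s:1][cH:3][c:5]1-c1ccoc1`

The two reactions drawn here belong to one class: read from left to right, each is a 1,3-dipolar cycloaddition of a nitrile sulfide to an alkyne.

The single change between the two structures is the group on C2: the (methoxycarbonyl)methyl member carries a methylene carbon bearing a methyl ester, and the propyl member carries an unbranched chain of three carbons. Either group is bonded directly to C2, a reacting atom that gains a bond in the reaction. Each nitrile sulfide is an open chain of three atoms: C2 is triple-bonded to N7, N7 carries a formal positive charge, and S1, bonded to N7, carries a formal negative charge. The partner in both reactions is one terminal alkyne, ethynylfuran: C3 carries the hydrogen, and C5 is bonded to a carbon of the furan ring that has no bond to the ring oxygen. In both reactions two bonds form, C2-C5 and S1-C3, and no bond is drawn as breaking; the triple bonds C2-N7 and C5-C3 remain as bonds of the new ring. Each product is an isothiazole, with a five-membered ring of three carbons, one nitrogen and one sulfur. Around that ring the atoms run S1, N7, C2, C5, C3. C2 bears the group that differs, C5 bears the furan ring, and C3 keeps its hydrogen.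

At 1.0 kcal/mol or less a gap counts as too close to call; both members' barriers are counted from the separated molecules; the energies in both media rest on the geometries optimised in the gas phase; every barrier below is an electronic energy at B3LYP-D3(BJ)/def2-SVP. The (methoxycarbonyl)methyl member comes to a barrier of 4.6 kcal/mol in the gas phase, the propyl member to one of 7.0 kcal/mol, a gap of 2.4 kcal/mol with the (methoxycarbonyl)methyl member as the lower. In a conductor-like polarizable continuum model of toluene the calculation gives 6.4 kcal/mol for the (methoxycarbonyl)methyl member and 9.1 kcal/mol for the propyl member; the gap is 2.7 kcal/mol, and the lower barrier is the (methoxycarbonyl)methyl member's. With the change of medium the (methoxycarbonyl)methyl member's barrier moves by +1.8 kcal/mol and the propyl member's by +2.1 kcal/mol; taken as the propyl member's barrier less the (methoxycarbonyl)methyl member's, the gap is +2.4 kcal/mol in the gas phase and +2.7 kcal/mol in the conductor-like model of toluene, a move of 0.3 kcal/mol. With 312 pairs of 247 reactions of this class counted, a gap moves by 0.1 kcal/mol in the median where a barrier moves by 1.2 kcal/mol (sizes alone), and by 0.3 kcal/mol or less in eight pairs of ten; 99 of the pairs have a gap that is called in the gas phase: in the conductor-like model of toluene the order is kept in 91 of these, turned round in none and too close to call in 8; this pair is among those counted. For a further pair of this class, the gap in the conductor-like model of toluene is estimated as the gap in the gas phase, plus or minus 0.3 kcal/mol in eight cases of ten; a single barrier is another matter: its median move, 1.2 kcal/mol, is at least twice the gap's, 0.1 kcal/mol; how true the continuum model is lies outside these numbers. Here the gap moves by 0.3 kcal/mol, which is within the allowance of 0.3 kcal/mol; the pair's order holds: the (methoxycarbonyl)methyl member has the lower barrier in the gas phase and in the conductor-like model of toluene.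

How often such an estimate holds was counted on some computed cases of the class; for further cases it may hold less often.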